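Which bonds change in the step `CC(=O)[CH:9]=[N+:5]=[N-:3].C/[CH:2]=[CH:1]/C>>CC(=O)[C@H:9]1[N:5]=[N:3][C@H:1](C)[C@H:2]1C`, and what barrier does it carry in two kinds of calculation?

On the left, `CC(=O)[CH:9]=[N+:5]=[N-:3]` carries an acetyl group and one hydrogen on C9, and C9 starts a chain of three atoms, C9, N5 and N3, linked by two double bonds; N5 bears the formal positive charge and the terminal N3 the formal negative charge. Its partner `C/[CH:2]=[CH:1]/C` has a double bond between C2 and C1, and each of these two carbons bears one methyl group and one hydrogen, with the methyl groups drawn trans across that bond.

The step drawn here, read from left to right, is a 1,3-dipolar cycloaddition of a diazo compound to an alkene.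

The acetyl group is joined to C9 through its carbonyl carbon, and it is drawn unchanged on both sides of the arrow. Two bonds form. The new bond C9-C2 joins the diazo carbon to one alkene carbon, and the new bond N3-C1 joins the terminal nitrogen to the other alkene carbon. C9-N5 drops to a single bond, and C2-C1 drops to a single bond. At the saddle point the reacting atoms form a ring of five atoms, and the carbonyl of the acetyl group is s-trans to the reacting C9-N5 bond.

The product is a neutral five-membered ring of C9, N5, N3, C1 and C2, with the two nitrogens joined by a double bond. As ring members, C9 now bears the acetyl group and a hydrogen, and C1 and C2 a methyl group and a hydrogen each; all three carbons are drawn as stereocentres.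

Geometries from B3LYP-D3(BJ)/def2-SVP; on them electronic energies in the gas phase, barriers from the separated molecules. This step's barrier reads 22.9 kcal/mol at M06-2X/def2-TZVP and 21.1 kcal/mol at ωB97M-V/def2-TZVP, a move by -1.8 kcal/mol. For that change the class's median is -1.5 kcal/mol over 633 steps computed alike; eight of ten lie between -2.0 kcal/mol and -0.9 kcal/mol; this step lies inside that span. Add the class's median to a barrier at M06-2X/def2-TZVP: in eight of ten or more of these steps the sum lay within 0.6 kcal/mol of the barrier at ωB97M-V/def2-TZVP; on a next step of the class allow for as much. Tried on this step: 21.4 kcal/mol expected, 21.1 kcal/mol found at ωB97M-V/def2-TZVP: off by 0.3 kcal/mol, inside the allowance.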